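On seeing `c1ccc([C:1]#[N+:9][S-:2])cc1.C[CH:4]=[CH2:6]>>C[C@H:4]1[C:1](c2ccccc2)=[N:9][S:2][CH2:6]1`, the forecaster pictured a three-atom dipole closing onto a two-atom partner. The step drawn here, read from left to right, is a 1,3-dipolar cycloaddition of a nitrile sulfide to an alkene. Partner A is `[S-:2][N+:9]#[C:1]c1ccccc1`, which bears C1, S2 and N9, and partner B is `[CH2:6]=[CH:4]C`, which bears C4 and C6.

Reading the drawing first: C1 carries the phenyl ring, N9 sits between C1 and S2, the formal plus stands on N9 and the formal minus on S2. In partner B, C4 carries the methyl group and C6 is the methylene end. Two bonds form, C1-C4 and S2-C6. C1-N9 drops to a double bond and C4-C6 drops to a single bond. The product is a ring of five atoms, with the phenyl ring on one ring carbon and the methyl group on the next. In that ring S2 is bonded to N9 and to C6, and C1 is bonded to N9, to C4 and to the phenyl ring.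

Now the reasoning from the structures alone. The forecaster reasoned that nothing would break apart in this step. It argued that the barrier should then come from distorting both partners and from partial loss of conjugation. The forecaster thought that the phenyl group on C1 should stabilise the dipole. It also thought that the methyl group should make C4 the more nucleophilic end, which is probably a mistake, since in such an alkene that end is normally the methylene carbon, C6. The forecaster inferred a figure for the barrier above the complex of the two partners from these points.

For the lengths, the forecaster reasoned that carbon-carbon bonds should close from a shorter distance. It assumed that C1 should be the more electrophilic centre. C1-C4 should then be the more advanced contact. The forecaster argued that the size of sulfur and the length of its final bond to carbon should leave S2-C6 the longer contact. On the look of the transition state, the forecaster reasoned that the step should release a great deal of energy. It pictured both forming bonds still far from their final lengths and the dipole barely bent. It concluded that the transition state should be early.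

Now the calculation. The path has a single stage. Its saddle point carries a single imaginary frequency of 350i cm-1.

Take the carbon-carbon contact. The closed ring has C1-C4 measuring 1.53 Å at the product end of the path. The optimised saddle point has C1-C4 measuring 2.27 Å at the transition state. The forecast of 2.25 Å for C1-C4 is 0.02 Å shorter than the calculated value and counts as a hit.

On the sulfur side, the closed ring has S2-C6 measuring 1.85 Å at the product end of the path. The saddle point has S2-C6 measuring 2.71 Å at the transition state. The forecast of 2.55 Å for S2-C6 is 0.16 Å shorter than the calculated value.

Then the motion across the saddle point: C1-C4 makes up 73% of the stretching of the two forming bonds in the imaginary mode, and S2-C6 makes up 27% of the stretching of the two forming bonds in the imaginary mode.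

How far have the bonds come? The charges are IAO charges and the bond orders are of Wiberg's kind, in the IAO basis, at B3LYP-D3(BJ)/def2-SVP. The bond order of C1-C4 at the transition state, 0.28, and that of S2-C6, 0.27, are about the same. The same structure has a bond order of 2.11 for C1-N9 at the transition state and a bond order of 1.65 for C4-C6. Along the path, C1-C4 has made 29% of its change in bond order, and S2-C6 has made 27% of its change in bond order. The two forming bonds have made 28% of their change in bond order on average. The blind forecast that the transition state would be early holds: this is an early transition state.

Last comes the energy of the step. Unless something else is named, an energy here is an electronic energy at ωB97M-V/def2-TZVP on geometries from B3LYP-D3(BJ)/def2-SVP in the gas phase and a barrier is counted from the complex of the two partners. The step as a whole comes to a reaction energy of -46.1 kcal/mol between the minima at the two ends of the path, in electronic energy at ωB97M-V/def2-TZVP//B3LYP-D3(BJ)/def2-SVP in the gas phase. For the frontier orbitals of the partners, the gap from the HOMO of partner B to the LUMO of partner A at B3LYP-D3(BJ)/def2-SVP, 5.1 eV, is smaller than the gap from the HOMO of partner A to the LUMO of partner B at B3LYP-D3(BJ)/def2-SVP, 6.2 eV. The cost of reshaping the partners for the saddle point is next: the electronic distortion energy of partner B at B3LYP-D3(BJ)/def2-SVP in the gas phase, 5.7 kcal/mol, is smaller than that of partner A, 15.8 kcal/mol. The 15.8 kcal/mol of electronic energy to distort partner A, the 5.7 kcal/mol of electronic energy to distort partner B and the electronic interaction energy of -15.1 kcal/mol between them add up to the barrier of 6.4 kcal/mol in electronic energy above the separated molecules at B3LYP-D3(BJ)/def2-SVP in the gas phase. The climb in the calculation comes out as a barrier of 16.1 kcal/mol above the complex of the two partners, in electronic energy at ωB97M-V/def2-TZVP//B3LYP-D3(BJ)/def2-SVP in the gas phase. The blind forecast of 15.0 kcal/mol for the barrier in electronic energy above the complex of the two partners at ωB97M-V/def2-TZVP//B3LYP-D3(BJ)/def2-SVP in the gas phase lies 1.1 kcal/mol under the calculated value and counts as a hit.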